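The bonds that have to be made and broken are read off the drawn reaction: `C[NH:7][CH:5](C)[C:6](N)(N)[OH:3]>>C[NH:7][C:6](N)(N)[CH:5](C)[OH:3]`. In this step a carbon-nitrogen bond forms, a carbon-oxygen bond forms, a carbon-nitrogen bond breaks and a carbon-oxygen bond breaks; the steps of its class, steps that start from one molecule, taken from two public data sets and computed anew, all share this pattern of bonds between the same elements. In the steps of one class the same bonds change and the same ones share an atom; the members have at most 10 non-hydrogen atoms. Here C6-N7 forms and C5-N7 breaks, which moves N7 from C5 to C6; C5-O3 forms and C6-O3 breaks, which moves O3 from C6 to C5. The reactant is a single open-chain molecule built around the two neighbouring carbons C5 and C6. C5 carries one hydrogen, a methyl group and the nitrogen N7. N7 carries one hydrogen and a methyl group besides its bond to C5. C6 carries two amino groups and the hydroxyl group whose oxygen is O3, and its fourth bond goes to C5. Of the three nitrogen atoms in the reactant, N7 alone is a reacting atom. At the saddle point C5, C6, N7 and O3 make up a ring of four atoms. In the product C6 bears the methylamino group through N7, beside its two amino groups, and C5 bears a hydroxyl group through O3, beside its methyl group and hydrogen. Both barriers are electronic energies in the gas phase, counted from the minimum at the reactant end of the path, on geometries from B3LYP-D3(BJ)/def2-SVP. 91.5 kcal/mol at M06-2X/def2-TZVP, 89.0 kcal/mol at ωB97M-V/def2-TZVP: this step's barrier moves by -2.5 kcal/mol between the two. Its class, 107 steps computed alike, has a median of -2.1 kcal/mol for that change, with eight of ten from -3.6 kcal/mol to -0.8 kcal/mol: this step lies inside that span. What to allow for on a next step of this class computed alike: 1.5 kcal/mol around the barrier at M06-2X/def2-TZVP with the class's median added, as in eight of ten or more of these steps. This step's own barriers, 91.5 kcal/mol at M06-2X/def2-TZVP and 89.0 kcal/mol at ωB97M-V/def2-TZVP, differ by 2.5 kcal/mol; adding the median gives 89.4 kcal/mol and leaves 0.4 kcal/mol: within the allowance. This step belongs to the 107 steps counted.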